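The bonds that have to be broken and made stand in the labelled reaction `C[C:9]1(C)[C:6](=O)[O:1][C@H:2]1c1ccc(Br)cc1>>C[C:9](C)=[CH:2]c1ccc(Br)cc1.O=[C:6]=[O:1]`. As drawn, from left to right, this step is a loss of carbon dioxide from a beta-lactone ([2+2] cycloreversion to an alkene). The reactant `C[C:9]1(C)[C:6](=O)[O:1][C@H:2]1c1ccc(Br)cc1` is one molecule built on a four-membered ring of three carbons and one oxygen. The product side holds two separate molecules, the alkene `C[C:9](C)=[CH:2]c1ccc(Br)cc1` and carbon dioxide `O=[C:6]=[O:1]`. Two bonds break, C9-C6 and C2-O1. C9-C6 joins the quaternary ring carbon to the carbonyl carbon, and C2-O1 joins the benzylic ring carbon to the ring oxygen. These bonds lie on opposite edges of the ring, so it divides into two pairs of atoms, C9 with C2 and C6 with O1. No pair of atoms on the product side is newly joined. C9-C2 rises to a double bond, the alkene link of the product. O1-C6 rises to a double bond in carbon dioxide. Two methyl groups sit at C9, and in the product they are the two substituents on that alkene carbon, so the alkene has no cis-trans isomers. C2 carries a hydrogen and a para-bromophenyl group, and it is the one stereocentre drawn in the reactant. As an alkene carbon in the product, C2 is no longer a stereocentre. C6 bears the carbonyl oxygen of the reactant, and in carbon dioxide it stands between that oxygen and O1. Both reaction energies are differences between the separate, relaxed molecules of the two sides, product side less reactant side; the class is one in which one molecule becomes two; the level is B3LYP-D3(BJ)/def2-SVP in the gas phase, for geometries and harmonic frequencies too; 298.15 K, every species an ideal gas at 1 atm. This step's reaction energy is -10.4 kcal/mol in electronic energy and -24.2 kcal/mol in free energy: a correction of -13.8 kcal/mol. The entropy term alone comes to -12.0 kcal/mol: two molecules move and turn freely where one did, and what was vibration is now free motion; the rest of the correction, -1.8 kcal/mol, is zero-point energy and thermal enthalpy. For the 8,144 computed steps of whatever class in which one molecule becomes two, the largest with 24 non-hydrogen atoms, the middle one of the corrections is -15.1 kcal/mol; four in five stay between -17.1 kcal/mol and -13.3 kcal/mol; without a class to go by, the estimate is the electronic reaction energy less 15.1 kcal/mol, give or take 2.0 kcal/mol. The margin is too narrow for some kinds of splitting, though, which take off about 18 kcal/mol. -13.4 kcal/mol is the median correction of 172 counted steps of this one class; four in five of them lie from -14.3 kcal/mol to -13.1 kcal/mol; the step told here stands inside that range. The reaction energy in free energy of a further step of this class is estimated by its electronic reaction energy less 13.4 kcal/mol, the margin being 0.9 kcal/mol, that range's farthest reach from its median; neither margin says how accurate a reaction energy is at this level: each measures the spread of the correction. For this step the coarser estimate is -25.5 kcal/mol, the computed value -24.2 kcal/mol: 1.3 kcal/mol away, inside the coarser rule's margin of 2.0 kcal/mol. By the class's median, -10.4 kcal/mol less 13.4 kcal/mol, the estimate for this step is -23.8 kcal/mol: a gap of 0.4 kcal/mol to the computed -24.2 kcal/mol, inside the class's margin of 0.9 kcal/mol; here the class's rule comes nearer.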